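`C1CC1/[CH:9]=[CH:5]/[CH:8]=[CH2:7].N#C[C:3]#[C:2]C#N`

C7-C3 and C9-C2: those are the two bonds you have to make in `C1CC1/[CH:9]=[CH:5]/[CH:8]=[CH2:7].N#C[C:3]#[C:2]C#N>>N#C[C:3]1=[C:2](C#N)[C@H:9](C2CC2)[CH:5]=[CH:8][CH2:7]1`. As drawn, from left to right, this step is a Diels-Alder reaction with an alkyne as the dienophile. What do you have on the left? Two molecules. One is the diene, an open chain of four carbons, C9, C5, C8 and C7, with its double bonds at C9-C5 and C8-C7. Which atoms matter at its two ends? C7 is a methylene end, and C9 carries one hydrogen and a cyclopropyl group. The other molecule is the alkyne, with the triple bond C3-C2 and a cyano group on each of C3 and C2. And on the right? You have one molecule, with a ring of six atoms: C3, C2, C9, C5, C8 and C7. What is gone from the left side? You will find no connection between two atoms lost outright; what you lose is multiple bonding. C9-C5 drops to a single bond, and C7-C8 drops to a single bond as well. C3-C2 drops from a triple to a double bond, while C8-C5 rises to a double bond. What has become of C9? You now have a stereocentre there, drawn with one configuration, and it carries the cyclopropyl group and its hydrogen. C7 is now a methylene group of the ring. Throughout this class two molecules become one; the geometries, the harmonic frequencies and the energies all come from one level, B3LYP-D3(BJ)/def2-SVP in the gas phase; for both reaction energies the reactant side's energy is taken off the product side's: a difference between the separate, relaxed molecules of the two sides. The correction of this step is +4.5 kcal/mol: its reaction energy is -64.7 kcal/mol in electronic energy and -60.2 kcal/mol with zero-point energy. Every vibration keeps some energy even at absolute zero, its zero-point energy; two molecules end as one, so free motion has turned into further vibrations, and the product side holds more zero-point energy. Class aside, over 22,029 computed steps in which two molecules become one, none larger than 28 non-hydrogen atoms, the median of the corrections is +4.5 kcal/mol and four in five fall between +3.4 kcal/mol and +5.6 kcal/mol; for a step whose class is not counted, that gives: electronic reaction energy plus 4.5 kcal/mol, margin 1.1 kcal/mol. That count is mostly of cycloadditions, though, and a whole class of any kind can lie outside its margin. Among 121 counted steps of this class the median correction is +4.5 kcal/mol; +3.7 kcal/mol to +5.2 kcal/mol holds four in five; the step told here stands inside that range. The reaction energy with zero-point energy of a further step of this class is estimated by its electronic reaction energy plus 4.5 kcal/mol, the margin being 0.8 kcal/mol, as far as that range reaches from the median; both margins are on the correction between the two kinds of energy, neither on the level's own error. On this step the rule by the count of molecules gives -60.2 kcal/mol, which is the computed value to the tenth. With the class's median, -64.7 kcal/mol plus 4.5 kcal/mol, the estimate for this step, -60.2 kcal/mol, meets the computed value to the tenth; on this step neither rule is the closer.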